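I start with the drawn structures: `C(O)C#C[C@@](CC)([OH:1])C.CN(C)c1cc[n+:6]([C:2](C)=O)cc1.O=C([O-:4])C(C)C>>O=[C:2](C)[O:1][C@](C#CCO)(C)CC.[OH:4]C(C(C)C)=O.c1c[n:6]ccc1N(C)C`. I read the left side. The substrate has a hydroxyl group, O1-H1, on a carbon that also bears ethyl, methyl and an alkynyl chain. That chain ends in a second hydroxyl group, which carries no label. In the acetyl dimethylaminopyridinium, the acetyl carbon C2 sits on the ring nitrogen N6, and N6 carries the positive formal charge. The isobutyrate carries its negative charge on O4. Now the right side. O1-C2 forms. H1-O4 forms. C2-N6 breaks. O1-H1 breaks. I commit to that reading.

The change drawn is an acyl transfer from an acyl pyridinium ion to an alcohol, with a carboxylate taking the proton.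

The forecaster had the structures, the changing bonds, the method and what was asked, but no number. I take its barrier reasoning now. The forecaster expected a tight contact ion pair in the gas phase. The forecaster judged the acyl pyridinium a very good electrophile. It thought the dimethylamino group would temper that somewhat. The forecaster expected the tertiary carbinol carbon to hamper the approach to C2. It reasoned that the slim alkynyl group would partly offset this by making the hydroxyl group slightly more acidic. The forecaster reasoned that the main cost would be reorganising the ion pair and partly breaking the carbonyl pi bond. It thought charge neutralisation would assist. The forecaster guessed a figure for the barrier on that account.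

Next, its reasoning on the proton. The forecaster reasoned that an alkoxide was a much stronger base than a carboxylate, so O1 should keep its proton until it was substantially bonded to C2. It expected the acidity of O1 to rise sharply once that bonding began. The forecaster expected the proton slightly past the midpoint of its transfer toward the carboxylate. It guessed a length for O1-H1 and one for H1-O4.

Now I turn to the calculation.

Behind energies and coordinates stands OrbMol v2, which is a neural network potential. The potential imitates ωB97M-V with def2-TZVPD. Each electronic energy carries a correction from a small network trained on like steps at the potential's target DFT level.

Values are gas-phase electronic energy, measured from the reactant-side minimum; at the reactant end the molecules lie together as a single complex.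

How high is the step? The calculation returns a barrier of 15.1 kcal/mol. The start is one located arrangement of the partners, in one conformer, which need not be the lowest.

The blind forecast of 11.0 kcal/mol for the barrier turned out 4.1 kcal/mol too low.

For the step as a whole I note a reaction energy of -15.7 kcal/mol from the first minimum to the last, where the products remain together as one complex.

On to the geometry. GFN2-xTB supplied the bond orders, of Wiberg's kind.

I begin at the acetyl carbon. The reactant has C2-N6 at 1.46 Å at the reactant end. The saddle point has C2-N6 at 1.55 Å in the transition structure and an O1-C2 distance of 1.83 Å at the saddle. The product has O1-C2 at 1.34 Å at the path's end. The bond orders at that carbon are a bond order of 0.78 for C2-N6 at the saddle and a bond order of 0.46 for O1-C2.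

Now the proton on the substrate's side. The reactant has O1-H1 at 0.99 Å at the reactant end of the path. The saddle point has a bond order of 0.24 for O1-H1 in the transition structure and an O1-H1 distance of 1.38 Å in the transition state.

The forecast of 1.27 Å for O1-H1 was 0.11 Å too short.

Now the receiving oxygen. The product has an H1-O4 length of 1.01 Å at the product end of the path. The saddle point has a bond order of 0.59 for H1-O4 at the saddle point and an H1-O4 distance of 1.09 Å at the saddle point.

The forecast of 1.16 Å for H1-O4 turned out 0.07 Å too long. The electronic energies hold no zero-point energy, and a hydrogen moves in this step. The drawing leaves out a hydrogen bond from a hydroxyl hydrogen that stays on its atom to an oxygen (two bonds from O4), present at all three points. Not drawn is a hydrogen bond at the end, from the former H1 to N6. At the end of this path the pyridine has left the carbon; a shallow tetrahedral adduct on the way is not ruled out at the reference level.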